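Question: how closely can the barrier for loss of molecular hydrogen from `CN1CC1(C)C` be estimated from related reactions, with nothing yet calculated for the molecule itself?

The answer starts from the drawings. The reactant, with labels `CC1(C)[N:7]([CH3:8])[CH2:1]1`, is a three-membered ring made of the nitrogen N7, the carbon C1 and a carbon that bears two methyl groups. N7 carries the methyl carbon C8 outside the ring. The products are `CC1(C)[N+:7]([CH2-:8])=[CH:1]1` and `[H][H]`. Reading one side against the other, C8 gives up H8 and C1 gives up H1. So C8-H8 breaks, C1-H1 breaks, and H8-H1 forms as the bond of the departing hydrogen molecule. In the organic product N7 is drawn with a positive formal charge and a double bond to C1, and C8 is drawn with a negative formal charge. The ring stays three-membered, and the two methyl groups are untouched.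

What can be borrowed from related reactions? The members of the class share this much: H8-H1 forms, C8-H8 and C1-H1 break, and C8-N7 changes its bond order, from one reactant molecule, in the data set of Grambow, Pattanaik and Green, computed anew at B3LYP-D3(BJ)/def2-SVP. Nothing else is shared by rule. The numbers of the class are counted over 35 of the reactions of this class from the data set of Grambow, Pattanaik and Green that we have computed anew, each with a path of our own that joins its two ends.

An energy is now wanted, and the convention comes with it: energies are given in electronic energy at ωB97M-V/def2-TZVP//B3LYP-D3(BJ)/def2-SVP in the gas phase, unless something else is named, and a barrier is counted from the minimum at the reactant end of the path. The anchor is a median barrier of the class of 89.1 kcal/mol in electronic energy above the minimum at the reactant end of the path. Toward the upper end of the spread stands a 90th-percentile barrier of the class of 92.9 kcal/mol.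

How does this turn into a figure for the present molecule? In the outcome, the class card's estimate of 89.0 kcal/mol for the barrier in electronic energy above the minimum at the reactant end of the path at ωB97M-V/def2-TZVP//B3LYP-D3(BJ)/def2-SVP in the gas phase, made without this reaction, came out 0.5 kcal/mol too low. How far is such a figure to be trusted as a method? The test of the card on its own reactions yields a mean absolute error of 5.1 kcal/mol for the card's own estimate of the barrier in electronic energy (the median of the other members), each member left out in turn.

Now the molecule's own energies. The calculation finds a barrier of 89.5 kcal/mol in electronic energy above the minimum at the reactant end of the path at ωB97M-V/def2-TZVP//B3LYP-D3(BJ)/def2-SVP in the gas phase. Where do the products lie? The path ends with a reaction energy of 75.3 kcal/mol in electronic energy between the minima at the two ends of the path at ωB97M-V/def2-TZVP//B3LYP-D3(BJ)/def2-SVP in the gas phase. As for the place of the summit along the path, the saddle point is late.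

The lengths remain. How wide is the spread for the bond between the two hydrogens? It runs from a 10th-percentile H8-H1 length of 0.88 Å at the transition states of the class to a 90th-percentile H8-H1 length of 0.93 Å. For the two bonds to carbon, the collected saddle points show a 90th-percentile C8-H8 length of 2.01 Å and a median C1-H1 length of 1.72 Å.

What do these give for the molecule at hand? For the bond of the hydrogen molecule, the class card's estimate of 0.90 Å for H8-H1 at the transition state, made without this reaction, came out 0.01 Å too short. For the bond at the methyl carbon, the class card's estimate of 1.88 Å for C8-H8 at the transition state, made without this reaction, came out 0.01 Å too short. For the bond at the ring carbon, the class card's estimate of 1.72 Å for C1-H1 at the transition state, made without this reaction, came out 0.02 Å too long. The optimised saddle point itself has lengths of 0.91 Å for H8-H1 and 1.89 Å for C8-H8 and 1.70 Å for C1-H1 at the transition state. Which of the two bonds to carbon is stretched further in length? Here C8-H8 at the transition state, 1.89 Å, is longer than C1-H1, 1.70 Å.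

Length is one gauge of progress and bond order another; by bond order is meant the Wiberg bond order in the IAO basis, at B3LYP-D3(BJ)/def2-SVP. By that gauge, at the transition state, C8-H8 and C1-H1 are about equally far along. Likewise, C1-H1 and H8-H1 are about equally far along at the transition state.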